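`C[C:7]1([N+:2]#[C-:5])CO1`

Two bonds are on my list. C7-C5 forms. C7-N2 breaks. That is the whole change, and I want to see it in the structures.

The reactant is `C[C:7]1([N+:2]#[C-:5])CO1`. C7 is a ring carbon of an epoxide, a ring of three atoms as drawn. It carries a methyl group and an isocyano group. The isocyano group is attached through N2, which bears the formal positive charge. C5 is the terminal carbon, and it bears the formal negative charge.

The product is `C[C:7]1([C:5]#[N:2])CO1`. Same epoxide, same methyl group. Now the two-atom unit is attached through C5, and N2 is the terminal atom. The formal charges are gone. The triple bond between N2 and C5 is drawn the same on both sides, so I leave it alone.

So the unit turns round on C7. The reacting atoms are C7, N2 and C5, and at the transition state they form a ring of three atoms.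

What do I want to know? How high is the barrier? Where on the path does the transition state lie? And where does each of the two bonds reach its midpoint?

I fix the conventions now. For the energies, barriers are counted from the minimum at the reactant end of the path; unless something else is named they are given in electronic energy, in the gas phase, at B3LYP-D3(BJ)/def2-SVP. For the bonding, bond orders are Wiberg bond orders in the IAO basis.

Now I walk the path from the reactant end. I look at the two distances from C7, one to N2 and one to C5, and at the energy that goes with them. 26% into the stretch of the path in which the bonds change, the electronic energy at B3LYP-D3(BJ)/def2-SVP in the gas phase stands at 32.3 kcal/mol above the minimum at the reactant end of the path; C7-C5 is 2.07 Å long (bond order 0.18), C7-N2 is 1.61 Å long (0.72).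

Next I ask where each bond passes its midpoint. In the calculation, C7-N2 is half changed at 46% of the stretch of the path in which the bonds change. For the other bond, C7-C5 is half changed at 57% of that stretch.

Where is the top? The computed path says that the transition state comes at 55% of that stretch. As for its character, judged by how far the bond changes have come, the transition state is central. On the shape of the profile, the path has a single stage.

I move on to the product side of the top. Same three things to look at: the distance from C7 to C5, the distance from C7 to N2, and the energy. 76% into the stretch of the path in which the bonds change, the electronic energy at B3LYP-D3(BJ)/def2-SVP in the gas phase stands at 35.8 kcal/mol above the minimum at the reactant end of the path; C7-C5 is 1.64 Å long (bond order 0.77), C7-N2 is 2.05 Å long (0.17).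

One question is left, the height of the climb. The path's own top corresponds to a barrier of 42.6 kcal/mol in electronic energy above the minimum at the reactant end of the path at B3LYP-D3(BJ)/def2-SVP in the gas phase. A single-point energy on the same geometries yields a barrier of 37.8 kcal/mol in electronic energy above the minimum at the reactant end of the path at ωB97M-V/def2-TZVP//B3LYP-D3(BJ)/def2-SVP in the gas phase.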